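`C/[N+:3]([O-:4])=[CH:1]/C#N.C[C:6](C)=[N:2]C1CC1`

Start with the ring of the reacting atoms at the saddle point: five atoms, running C1, N2, C6, O4, N3 and back to C1. You will find it in the exo form, with the cyclopropyl group on N2 pointing away from N3. Where do those atoms come from? Here is the step as drawn: `C/[N+:3]([O-:4])=[CH:1]/C#N.C[C:6](C)=[N:2]C1CC1>>C[N:3]1[O:4][C:6](C)(C)[N:2](C2CC2)[C@H:1]1C#N`.

The step drawn here, read from left to right, is a 1,3-dipolar cycloaddition of a nitrone to an imine.

Read the left side with me. C1 carries the cyano group and a hydrogen, and it is double-bonded to N3. N3 bears a methyl group and O4, which has the negative charge. In the other molecule, C6 carries two methyl groups and is double-bonded to N2, and N2 carries the cyclopropyl group. What has to change? C1-N2 forms and O4-C6 forms, so two new bonds close a ring of five atoms in the product. C1-N3 drops to a single bond, and N2-C6 drops to a single bond.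

The saddle point and the minima on both sides were optimised at B3LYP-D3(BJ)/def2-SVP, and every other level you meet here is a single point on those geometries. So what should you ask? How high is the barrier at each level, and how far apart do the levels put it? What does the dispersion term do to it? What does the basis set do?

A word on the numbers to come: unless something else is named, barriers are counted from the separated molecules and given in electronic energy, in the gas phase, at B3LYP-D3(BJ)/def2-SVP.

Take the dispersion term. At B3LYP-D3(BJ)/def2-SVP, in electronic energy, the D3(BJ) dispersion term lowers the barrier, counted from the separated molecules, by 11.0 kcal/mol. Now the basis set. From B3LYP-D3(BJ)/def2-SVP to B3LYP-D3(BJ)/6-31G(d)//B3LYP-D3(BJ)/def2-SVP the barrier, counted from the separated molecules, moves by 0.2 kcal/mol: the two values count as about the same; both barriers are in electronic energy in the gas phase. And the barriers themselves, level by level? The barrier in electronic energy above the separated molecules in the gas phase, always with the saddle point and the minima on both sides as optimised at B3LYP-D3(BJ)/def2-SVP, comes to 14.8 kcal/mol at B3LYP-D3(BJ)/def2-SVP, 25.8 kcal/mol at B3LYP/def2-SVP and 14.6 kcal/mol at B3LYP-D3(BJ)/6-31G(d).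

Now look at the far end of the path: where do the products lie? For the step as a whole, the calculation has a reaction energy that comes to -20.0 kcal/mol in electronic energy between the separate, relaxed molecules of the two sides at B3LYP-D3(BJ)/def2-SVP in the gas phase. Next comes a reaction energy that comes to -9.6 kcal/mol in electronic energy between the separate, relaxed molecules of the two sides at B3LYP/def2-SVP//B3LYP-D3(BJ)/def2-SVP in the gas phase. Then you have a reaction energy that comes to -20.7 kcal/mol in electronic energy between the separate, relaxed molecules of the two sides at B3LYP-D3(BJ)/6-31G(d)//B3LYP-D3(BJ)/def2-SVP in the gas phase.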